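Before any number is trusted, it pays to see what the drawn structures alone say. The first partner, `C=CC[N+:8](=[CH2:4])[O-:6]`, carries a formal positive charge on N8 and a formal negative charge on O6. N8 is doubly bonded to the methylene carbon C4, and it also bears an allyl group whose own double bond takes no part. The second partner, `CNC(=O)[CH:5]=[CH2:7]`, is an alkene. Its terminal methylene carbon is C7, and its inner carbon C5 bears the methylamide group. The product, `C=CC[N:8]1[CH2:4][CH2:7][C@@H:5](C(=O)NC)[O:6]1`, holds a ring of five atoms, in which N8, C4, C7, C5 and O6 are linked in turn, and the amide group stands on the carbon next to the ring oxygen.

From these drawings the changes can be named. C4-C7 forms. O6-C5 forms. C4-N8 drops to a single bond, and C7-C5 drops to a single bond as well. At the transition state the reacting atoms form a ring of five atoms, and its shape is exo, with the amide carbonyl group s-cis to the reacting C7-C5 double bond.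

What remains open? How high is the climb? Where on the path does the transition state lie? How long are the two new bonds at chosen points of the path, and what bond orders do they have there? Does the path pass through anything on the way?

Such questions need conventions. On the energies, energies are given in electronic energy at B3LYP-D3(BJ)/def2-SVP in the gas phase, unless something else is named, and a barrier is counted from the complex of the two partners. On the electronic side, the bond orders are of Wiberg's kind, in the IAO basis and the charges are IAO charges.

The thing to look at on the reactant side of the path is the pair of gaps, from C4 to C7 and from O6 to C5. In the calculation, at 24% of the stretch of the path in which the bonds change the electronic energy at B3LYP-D3(BJ)/def2-SVP in the gas phase is 7.2 kcal/mol above the complex of the two partners, with C4-C7 at 2.37 Å (bond order 0.18), O6-C5 at 2.41 Å (0.13).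

A sceptic then asks where the top is. According to the computed path, the transition state comes at 44% of the stretch of the path in which the bonds change. Judged by how far the bond changes have come, the transition state is early.

Next, look at the same two gaps at a further point of the path, along with the energy there. The path shows that at 50% of the stretch of the path in which the bonds change the electronic energy at B3LYP-D3(BJ)/def2-SVP in the gas phase is 9.8 kcal/mol above the complex of the two partners, with C4-C7 at 1.97 Å (bond order 0.56), O6-C5 at 2.20 Å (0.35).

At which point of the path does each new bond reach the midpoint of its change? For the carbon-carbon contact, C4-C7 is half changed at 47% of the stretch of the path in which the bonds change. For the oxygen-carbon contact, O6-C5 is half changed at 62% of that stretch.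

Is there a resting place anywhere between the two ends? As computed, the path has a single stage.

That leaves the height of the climb itself. The optimised saddle point stands for a barrier of 10.4 kcal/mol in electronic energy above the complex of the two partners at B3LYP-D3(BJ)/def2-SVP in the gas phase. One model is one opinion, and a second one on the same geometries yields a barrier of 14.0 kcal/mol in electronic energy above the complex of the two partners at ωB97M-V/def2-TZVP//B3LYP-D3(BJ)/def2-SVP in the gas phase.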